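`Fc1ccccc1[C:9]#[N+:3][S-:1].COC[C:5]#[CH:2]>>COC[c:5]1[c:9](-c2ccccc2F)[n:3][s:1][cH:2]1`

`Clc1ccc([C:9]#[N+:3][S-:1])cc1.COC[C:5]#[CH:2]>>COC[c:5]1[c:9](-c2ccc(Cl)cc2)[n:3][s:1][cH:2]1`

The two reactions shown share their class: either one, taken from left to right as drawn, is a 1,3-dipolar cycloaddition of a nitrile sulfide to an alkyne.

Same in both: the left-hand side pairs a nitrile sulfide with one alkyne, a terminal one with a hydrogen on C2 and a methoxymethyl group on C5. The nitrile sulfide's chain is C9, N3, S1, with a triple bond between C9 and N3, a formal positive charge on N3 and a formal negative charge on S1. The right-hand side of each is one molecule, with a five-membered ring holding a sulfur and a nitrogen as neighbours. Going round it: S1, N3, C9, C5, C2, back to S1. The formal charges are gone there. New on the right are two bonds, C9-C5 and S1-C2. No bond breaks as drawn. C9-N3 and C5-C2, triple on the left, are ring bonds on the right.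

The one change is the group on C9: 2-fluorophenyl in the 2-fluorophenyl member, 4-chlorophenyl in the 4-chlorophenyl member. On both sides that group is bonded directly to C9, one of the atoms whose bonds change. The halogen is out on the phenyl ring: in the 2-fluorophenyl member the fluorine is on the carbon next to the one bonded to C9, and in the 4-chlorophenyl member the chlorine is on the carbon opposite it.

Structures are not part of the comparison: reactants and products are those optimised at B3LYP-D3(BJ)/def2-SVP for both levels; either member's reaction energy is a difference between the separate, relaxed molecules of the two sides: right-hand side less left-hand side; lower means further towards the negative; at 1.0 kcal/mol or less apart, two reaction energies are too close to call; gas phase and electronic energy are common to the four reaction energies.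

The 2-fluorophenyl member has a reaction energy of -71.3 kcal/mol at B3LYP/def2-SVP, the 4-chlorophenyl member one of -73.1 kcal/mol; the two differ by 1.8 kcal/mol, with the 4-chlorophenyl member the lower.

At B3LYP-D3(BJ)/def2-SVP the 2-fluorophenyl member shows a reaction energy of -81.4 kcal/mol, the 4-chlorophenyl member one of -82.5 kcal/mol: the 4-chlorophenyl member is lower in reaction energy by 1.1 kcal/mol.

Run the 4-chlorophenyl member's reaction forwards and the 2-fluorophenyl member's backwards, on paper: the energy of that exchange is the 4-chlorophenyl member's reaction energy less the 2-fluorophenyl member's.

The step from B3LYP/def2-SVP to B3LYP-D3(BJ)/def2-SVP changes the reaction energy of the 2-fluorophenyl member by -10.1 kcal/mol and that of the 4-chlorophenyl member by -9.4 kcal/mol: the difference goes from -1.8 kcal/mol to -1.1 kcal/mol, a change of 0.7 kcal/mol.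

In this class, where 434 pairs of 325 reactions are counted, a reaction energy shifts by 8.4 kcal/mol in the median, a difference by 0.3 kcal/mol (sizes only); eight in ten differences change by 0.9 kcal/mol at most; of 262 pairs with a lower member at B3LYP/def2-SVP, that member is still the lower at B3LYP-D3(BJ)/def2-SVP in 212, the other one in none, and the call is too close in 50; this pair is one of the pairs counted for the class.

Given a further pair from this class, carry the difference at B3LYP/def2-SVP over unchanged; eight times out of ten the difference at B3LYP-D3(BJ)/def2-SVP lies within 0.9 kcal/mol of that; the ranking is kept in 212 of 262 ranked pairs; for a single reaction energy the median shift is 8.4 kcal/mol: at least twice a difference's 0.3 kcal/mol; whether either level is right in itself, these counts do not say.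

This pair: a change of 0.7 kcal/mol in the difference, within the 0.9 kcal/mol that covers eight pairs in ten; the ranking is the same both times: the 4-chlorophenyl member lies lower at B3LYP/def2-SVP and at B3LYP-D3(BJ)/def2-SVP.

How often such an estimate holds was counted on some computed cases of the class; for further cases it may hold less often.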